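The reaction as drawn is `CS[C:4](=[S:5])[O:2][C@@H:3](C(N)=O)[CH3:7]>>CS[C:4]([SH:5])=[O:2].NC(=O)[CH:3]=[CH2:7]`. The step drawn here, read from left to right, is a Chugaev elimination.

The reactant `CS[C:4](=[S:5])[O:2][C@@H:3](C(N)=O)[CH3:7]` is one neutral molecule. C3 is a stereocentre and bears four different groups: a hydrogen atom, a primary carboxamide group, the methyl carbon C7 and the oxygen O2. C7 carries three hydrogen atoms, and H7 is the one of them that takes part in the step. O2 links C3 to C4, so a chain of reacting atoms runs from C7 through C3 and O2 to the thiocarbonyl carbon. C4 carries three groups of its own: O2, a methylsulfanyl group, and S5, which is joined to it by a double bond and bears nothing else. The methylsulfanyl group and the carboxamide group hold no reacting atom, and the bonds within them stand unchanged on both sides of the arrow.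

H7 leaves C7 for S5: the H7-C7 bond breaks and the H7-S5 bond forms. The C3-O2 bond breaks, and this parts the molecule into two fragments. C7-C3 rises to a double bond, O2-C4 rises to a double bond, and C4-S5 drops to a single bond. At the saddle point the reacting atoms H7, S5, C4, O2, C3 and C7 form a ring of six atoms. Two molecules stand on the right of the arrow: `CS[C:4](=[O:2])[SH:5]`, where C4 now bears a carbonyl oxygen and a thiol group beside the methylsulfanyl group, and `C=CC(N)=O`, where a new carbon-carbon double bond stands next to the carboxamide group.

Counted from the reactant at its lowest located minimum: electronic energies, gas phase, geometries from B3LYP-D3(BJ)/def2-SVP throughout. At M06-2X/def2-TZVP this step's barrier is 45.8 kcal/mol, at ωB97M-V/def2-TZVP 44.4 kcal/mol: a move by -1.4 kcal/mol. The class's own record, 105 steps computed alike: a median move of -1.6 kcal/mol, eight of ten from -2.0 kcal/mol to -1.1 kcal/mol: this step lies inside that span. In eight of ten or more of these steps the class's median, added to the barrier at M06-2X/def2-TZVP, gave the barrier at ωB97M-V/def2-TZVP to within 0.5 kcal/mol: on a next step of the class computed alike allow for that much. This step's own sum, 44.2 kcal/mol, misses its barrier at ωB97M-V/def2-TZVP by 0.2 kcal/mol: within the allowance; without the median added the miss is 1.4 kcal/mol; this step is one of the 105 steps counted.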